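`C[C:9](=O)[O:8]/[CH:2]=[C:3](/c1ccccn1)[C:7](C)=[O:4]`

C2 carries one hydrogen and the enol oxygen O8, and O8 carries an acetyl group whose carbonyl carbon is C9. C2 is double-bonded to C3. C3 bears a pyridyl ring and C7, and C7 carries a methyl group and the ketone oxygen O4. The chain between the two oxygens runs through C2, C3 and C7, three carbons in all. The step as drawn is `C[C:9](=O)[O:8]/[CH:2]=[C:3](/c1ccccn1)[C:7](C)=[O:4]>>C[C:9](=O)[O:4]/[C:7](C)=[C:3](/c1ccccn1)[CH:2]=[O:8]`. The step drawn here, read from left to right, is a 1,5-shift of an acyl group between the two oxygens of an enol ester of a 1,3-dicarbonyl compound. In this step O4-C9 forms and O8-C9 breaks. Along the chain, C3-C2 drops to a single bond and C7-C3 rises to a double bond. C2-O8 rises to a double bond and O4-C7 drops to a single bond. C2 ends as an aldehyde carbon that keeps its hydrogen, and C7 ends as an enol carbon bearing the methyl group and the acetylated oxygen O4.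

From these structures the forecaster reasoned that O4 would attack the electrophilic carbon C9. O4 was thought to gain nucleophilicity through conjugation with O8. Additions to esters were expected to pass through a tetrahedral-like arrangement. The forecaster inferred that O4-C9 would change ahead of O8-C9. The forecaster pictured two stages through a single saddle: addition of O4, then expulsion of O8. Each side was expected to pair an enol acetate with a carbonyl. The forecaster judged that reactant and product would lie close in energy, so the transition state should sit near the middle. For the barrier the forecaster reasoned from acyl transfers between oxygens with no assisting base.

The level is B3LYP-D3(BJ)/def2-SVP in the gas phase and the energies are given in electronic energy, unless something else is named; a barrier is counted from the minimum at the reactant end of the path. The bond orders are of Wiberg's kind, in the IAO basis. The bonds to look at are O4-C9 and O8-C9. At 3% of the stretch of the path in which the bonds change the electronic energy at B3LYP-D3(BJ)/def2-SVP in the gas phase is 2.2 kcal/mol above the minimum at the reactant end of the path, with O4-C9 at 2.33 Å (bond order 0.06), O8-C9 at 1.42 Å (0.89).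

Where does the transition state lie? The transition state lies at 48% of the stretch of the path in which the bonds change. How high does it stand? The climb comes out as a barrier in electronic energy above the minimum at the reactant end of the path at ωB97M-V/def2-TZVP//B3LYP-D3(BJ)/def2-SVP in the gas phase that comes to 14.5 kcal/mol. Beside it stands a barrier in electronic energy above the minimum at the reactant end of the path at B3LYP-D3(BJ)/def2-SVP in the gas phase that comes to 11.6 kcal/mol. The blind forecast of 27.0 kcal/mol for the barrier in electronic energy above the minimum at the reactant end of the path at B3LYP-D3(BJ)/def2-SVP in the gas phase was 15.4 kcal/mol too high.

Next, the position of the transition state. The blind forecast that the transition state would be central holds: judged by how far the bond changes have come at the transition state, 50% on average (under 40% early, over 60% late), the transition state is central; the per cent of the stretch says where it lies on the way, which is another measure. Now the sequence of the bonds at C9. The blind forecast that O4-C9 would change before O8-C9 along the path stays open: the calculation does not settle it. As for the shape of the path, the forecast that the path would run in two stages does not hold: along the path the bonds change in one stage.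

Past the saddle point, C9 can be read again with its two oxygens, O4 and O8. At 75% of the stretch of the path in which the bonds change the electronic energy at B3LYP-D3(BJ)/def2-SVP in the gas phase is 4.9 kcal/mol above the minimum at the reactant end of the path, with O4-C9 at 1.45 Å (bond order 0.85), O8-C9 at 2.18 Å (0.11). The point at 75% of that stretch is not the path's end: its energy stands 4.4 kcal/mol above the minimum at the product end of the path. The calculation gives a reaction energy in electronic energy between the minima at the two ends of the path at B3LYP-D3(BJ)/def2-SVP in the gas phase that comes to 0.5 kcal/mol.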